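In `O=[C:2]=[C:9](c1ccco1)/[CH:3]=[CH:5]\[CH:1]=[CH2:4]>>O=[C:2]1[CH2:4][CH:1]=[CH:5][CH:3]=[C:9]1c1ccco1`, the bond that has to be made is C2-C4, and no bond has to be broken outright. As drawn, from left to right, this step is a six-electron ring closure of a dienylketene to a cyclohexa-2,4-dienone. The reactant is an open-chain ketene. C2 is its central carbon, doubly bonded to the oxygen and to C9. C9 carries a furan ring, attached through the ring carbon next to the ring oxygen, and also the chain through C3, C5 and C1 that ends at C4. The double bond C3-C5 is drawn cis, with C9 and C1 on the same side. C1-C4 is the chain's terminal double bond, and C4 is its methylene end. The product is a cyclic ketone, a six-membered ring of carbon atoms with a furan ring as its substituent. In it, C2 is the carbonyl carbon, bonded to C9 and to C4, and bears no hydrogen, while C4 is a ring methylene between C2 and C1. On the product side, C2-C9 drops to a single bond, C3-C5 drops to a single bond, and C1-C4 drops to a single bond. C9-C3 rises to a double bond, and C5-C1 rises to a double bond. Reaction energies are differences between the reactant and the product, each at its lowest located minimum; the two levels differ in how the energy is computed, not in the structures: the geometries are those of B3LYP-D3(BJ)/def2-SVP; the energies are electronic, in the gas phase. From B3LYP-D3(BJ)/def2-SVP to B3LYP-D3(BJ)/def2-TZVP this step's reaction energy goes from -33.0 kcal/mol to -28.9 kcal/mol: a shift of +4.1 kcal/mol. Over 127 counted steps of this class, the shift has its median at +3.3 kcal/mol; +2.5 kcal/mol to +4.2 kcal/mol holds eight of ten; this step, one of those counted, lies inside that span. On a further step of the class, add 3.3 kcal/mol to the value at B3LYP-D3(BJ)/def2-SVP, and the result estimates that step's reaction energy at B3LYP-D3(BJ)/def2-TZVP, usually to within 0.9 kcal/mol, as far as that span reaches from the median; what the margin covers is the shift's spread among the counted steps, not the error of either level. Worked on this step, -33.0 kcal/mol plus 3.3 kcal/mol makes -29.7 kcal/mol; the calculation at B3LYP-D3(BJ)/def2-TZVP has -28.9 kcal/mol, a gap of 0.8 kcal/mol, inside the margin.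

How often such an estimate holds was counted on some computed cases of the class; for further cases it may hold less often.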